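`C[N:4]1[C:3](=[O:6])[C:2](=O)[C:8](Cl)=[C:5]1c1c(F)c(F)c(F)c(F)c1F>>C/[N:4]=[C:5](\c1c(F)c(F)c(F)c(F)c1F)[C:8](Cl)=[C:2]=O.[C-:3]#[O+:6]`

`C[N:4]1[C:3](=[O:6])[C:2](=O)[C:8](Cl)=[C:5]1c1cccc(C#N)c1>>C/[N:4]=[C:5](\c1cccc(C#N)c1)[C:8](Cl)=[C:2]=O.[C-:3]#[O+:6]`

Read from left to right, both reactions drawn here are of one class: each is a loss of carbon monoxide from a pyrrole-2,3-dione to an imidoylketene.

Common to the pentafluorophenyl member and the 3-cyanophenyl member is a five-membered ring of one nitrogen and four carbons, with a methyl group on the nitrogen. Going round the ring from N4, C3 carries the carbonyl oxygen O6, C2 carries the other carbonyl oxygen, and C8 carries a chlorine atom and is doubly bonded to C5, which is bonded back to N4. In both reactions N4-C3 and C3-C2 break, which opens the ring and frees C3 with O6. C3-O6 rises to a triple bond. N4-C5 rises to a double bond, C2-C8 rises to a double bond, and C8-C5 drops to a single bond. The one group that differs is the aryl group on C5. In the pentafluorophenyl member it is a phenyl ring with five fluorine atoms; in the 3-cyanophenyl member it is a phenyl ring with one cyano group, meta to C5. C5 is an end of neither breaking bond, and it is directly bonded to N4, an end of N4-C3. The products are carbon monoxide, made of C3 and O6, and an open-chain imidoylketene, in which the methyl-bearing N4 is doubly bonded to C5, the chlorine remains on C8, and C2 is the ketene carbon, doubly bonded to C8 and to its oxygen.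

The energies in both media rest on the geometries optimised in the gas phase; gaps of 1.0 kcal/mol or less are left uncalled; both members' barriers are counted from the reactant at its lowest located minimum; every barrier below is an electronic energy at B3LYP-D3(BJ)/def2-SVP. For the pentafluorophenyl member the barrier in the gas phase is 48.2 kcal/mol, for the 3-cyanophenyl member it is 49.8 kcal/mol: the pentafluorophenyl member has the lower barrier, by 1.6 kcal/mol. In a conductor-like polarizable continuum model of acetonitrile the barrier is 53.1 kcal/mol for the pentafluorophenyl member and 55.1 kcal/mol for the 3-cyanophenyl member; the pentafluorophenyl member's is the lower by 2.0 kcal/mol. Going from the gas phase to the conductor-like model of acetonitrile, the barrier of the pentafluorophenyl member moves by +4.9 kcal/mol, that of the 3-cyanophenyl member by +5.3 kcal/mol; the 3-cyanophenyl member's barrier less the pentafluorophenyl member's makes a gap of +1.6 kcal/mol before the change and of +2.0 kcal/mol after, a move of 0.4 kcal/mol. With 202 pairs of 139 reactions of this class counted, 5.0 kcal/mol is the median size of a barrier's move and 0.7 kcal/mol that of a gap's; eight of ten gaps move by 1.6 kcal/mol or less; where the gap is called in the gas phase, in 139 pairs, the order holds in the conductor-like model of acetonitrile in 125, turns in none and is too close to call in 14; this pair is one of those counted. For a further pair of this class, the gap in the gas phase carries over to the conductor-like model of acetonitrile as it is, within 1.6 kcal/mol in eight cases of ten; a barrier by itself moves by 5.0 kcal/mol in the median, at least twice as far as a gap (0.7 kcal/mol); how true the continuum model is lies outside these numbers. Here the gap moves by 0.4 kcal/mol, which is within the allowance of 1.6 kcal/mol; and the order stands: the lower barrier is the pentafluorophenyl member's in the gas phase and in the conductor-like model of acetonitrile.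

How often such an estimate holds was counted on some computed cases of the class; for further cases it may hold less often.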